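Bonds to make and break, reading `O=[C:2]=[CH:8]/[CH:6]=[CH:3]\[CH:7]=[CH:1]\C1OCCO1>>O=[C:2]1[CH:8]=[CH:6][CH:3]=[CH:7][C@H:1]1C1OCCO1` from the left. C2-C1 forms, and it is the one new bond between atoms that start apart: C2 is the ketene carbon, C1 the other end of the chain, the carbon bearing the dioxolane ring. C8-C6 and C3-C7 each rise to a double bond. C2-C8, C6-C3 and C7-C1 each drop to a single bond. Nothing breaks outright. The oxygen stays on C2, and the dioxolane ring stays on C1 as drawn. Closing C2-C1 makes a six-membered carbon ring of C2, C8, C6, C3, C7 and C1. In the product C2 is a ring carbonyl carbon between C8 and C1, and C1 carries hydrogen, the dioxolane ring, C2 and C7, four different neighbours.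

The step drawn here, read from left to right, is a six-electron ring closure of a dienylketene to a cyclohexa-2,4-dienone.

Note on the setup: the saddle point and the minima on both sides were optimised at B3LYP-D3(BJ)/def2-SVP. The other two levels in these notes, M06-2X/def2-TZVP and ωB97M-V/def2-TZVP, are single points on those geometries.

What I want from this: how high is the barrier to closing C2-C1 at each of the three levels, and what does going from the geometry's own level to each of the others do to it?

Unless something else is named, an energy here is an electronic energy at B3LYP-D3(BJ)/def2-SVP in the gas phase, and a barrier is counted from the minimum at the reactant end of the path.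

Shifts come ahead of the barriers in my notes. Taking the two single-point levels in the order named above, in electronic energy in the gas phase, the change from B3LYP-D3(BJ)/def2-SVP to M06-2X/def2-TZVP//B3LYP-D3(BJ)/def2-SVP raises the barrier, counted from the minimum at the reactant end of the path, by 4.1 kcal/mol. The other one comes next, and here in electronic energy in the gas phase, the change from B3LYP-D3(BJ)/def2-SVP to ωB97M-V/def2-TZVP//B3LYP-D3(BJ)/def2-SVP raises the barrier, counted from the minimum at the reactant end of the path, by 3.4 kcal/mol.

Now the barriers themselves, starting from the geometry's own level. In the calculation, closing C2-C1 has to pass a 5.9 kcal/mol barrier in electronic energy above the minimum at the reactant end of the path at B3LYP-D3(BJ)/def2-SVP in the gas phase. The saddle point then carries a 10.0 kcal/mol barrier in electronic energy above the minimum at the reactant end of the path at M06-2X/def2-TZVP//B3LYP-D3(BJ)/def2-SVP in the gas phase. Third comes a 9.3 kcal/mol barrier in electronic energy above the minimum at the reactant end of the path at ωB97M-V/def2-TZVP//B3LYP-D3(BJ)/def2-SVP in the gas phase.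

Now the two ends of the path, the open dienylketene and the cyclohexadienone ring. The calculation has the ring closure at a -29.7 kcal/mol reaction energy in electronic energy between the minima at the two ends of the path at B3LYP-D3(BJ)/def2-SVP in the gas phase. Next stands a -27.8 kcal/mol reaction energy in electronic energy between the minima at the two ends of the path at M06-2X/def2-TZVP//B3LYP-D3(BJ)/def2-SVP in the gas phase. The entry after that is a -30.0 kcal/mol reaction energy in electronic energy between the minima at the two ends of the path at ωB97M-V/def2-TZVP//B3LYP-D3(BJ)/def2-SVP in the gas phase.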